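`COC(OC)[C:1]#[C:8][C:2](C)(C)[O:7][S:4]C`

The question is what this step changes at its labelled atoms and where it stands among the steps of its class. A dimethoxymethyl group sits on C1, two methyl groups sit on C2, and a methyl group sits on S4, in the reaction `COC(OC)[C:1]#[C:8][C:2](C)(C)[O:7][S:4]C>>COC(OC)[C:1](=[C:8]=[C:2](C)C)[S@@:4](C)=[O:7]`. The step drawn here, read from left to right, is a [2,3]-sigmatropic rearrangement of a propargylic sulfenate to an allenyl sulfoxide.

The reactant is an open chain: C1 and C8 are joined by a triple bond, C8 is singly bonded to C2, and C2 carries O7, which is singly bonded to S4. The product is an allene with C8 at its centre and the sulfoxide sulfur S4 on C1, and S4 is drawn as a stereocentre. On the product side C1-S4 is a new bond, and C2-O7 is gone. C1-C8 drops to a double bond, C8-C2 rises to a double bond, and O7-S4 rises to a double bond. S4 has two neighbours in the reactant and three in the product. At the transition state the reacting atoms form a ring of five atoms.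

Electronic energies in the gas phase are used throughout; by reaction energy is meant the difference between the reactant and the product, each at its lowest located minimum; both levels are run on one set of geometries, from B3LYP-D3(BJ)/def2-SVP. At M06-2X/def2-TZVP this step's reaction energy is -1.0 kcal/mol; at ωB97M-V/def2-TZVP it is -3.1 kcal/mol: the reaction energy shifts by -2.1 kcal/mol. In this class, with 138 steps counted, the median shift is -2.6 kcal/mol, with eight of ten between -3.4 kcal/mol and -1.9 kcal/mol; among those counted, this step lies inside that span. With a further step of this class in hand, the class's rule gives that step's reaction energy at ωB97M-V/def2-TZVP as the one at M06-2X/def2-TZVP less 2.6 kcal/mol, give or take 0.8 kcal/mol, that span's farthest reach from its median; that margin is on the change of level alone. For this step the rule yields -1.0 kcal/mol less 2.6 kcal/mol, that is -3.6 kcal/mol, where ωB97M-V/def2-TZVP gives -3.1 kcal/mol; the difference, 0.5 kcal/mol, is inside the margin; taken over unchanged, the value at M06-2X/def2-TZVP would lie 2.1 kcal/mol from the one at ωB97M-V/def2-TZVP.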